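Put yourself where the forecaster stood. It could see the structures, the bonds that change, the level and the medium, and it could see no number of the calculation. Here is the drawing it had in front of it: `CC(=O)[CH:1]=[N+:4]=[N-:3].c1coc([C:7]#[CH:8])c1>>CC(=O)[C@H:1]1[N:4]=[N:3][C:7](c2ccco2)=[CH:8]1`.

The step drawn here, read from left to right, is a 1,3-dipolar cycloaddition of a diazo compound to an alkyne.

Partner A is `CC(=O)[CH:1]=[N+:4]=[N-:3]`, which bears C1, N3 and N4, and partner B is `[CH:8]#[C:7]c1ccco1`, which bears C7 and C8.

Now read the drawing with me. C1 carries the acetyl group and one hydrogen, and it is joined to N4, the middle nitrogen of the diazo unit, with N3 at the end. C7 carries the furyl ring, and C8 is the terminal alkyne carbon with its hydrogen. What has to happen? C1-C8 forms and N3-C7 forms. That closes a ring of five atoms: C1, N4, N3, C7 and C8. C1-N4 drops to a single bond in the drawing, and C8-C7 goes from triple to double.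

What would you guess from that alone? The forecaster reasoned that the acetyl group on C1 would withdraw electron density from the dipole. It reasoned that the furyl ring on C7 would donate into the alkyne. The forecaster concluded that the two ends would be unequal. C1-C8 should be the shorter forming bond at the saddle point, and N3-C7 should be the longer one. The forecaster pictured a nearly linear alkyne and long forming bonds at the saddle point, so it concluded that the transition state would be early. The forecaster thought that joining two molecules would cost a great deal of entropy. It argued that the mismatch between the two partners would keep the electronic part from being very small.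

Now open the calculation, and take the geometry of the saddle point. There the reacting atoms form a ring of five atoms, and the acetyl carbonyl group is s-trans to the C1-N4 bond. The optimised structure has C1-C8 at 2.16 Å at the transition state, and the forecast of 2.22 Å for C1-C8 turned out 0.06 Å too long, which counts as a hit. The other forming bond appears as N3-C7 at 2.35 Å. The forecast of 2.58 Å for N3-C7 turned out 0.23 Å too long. For scale, the ring of the product has C1-C8 at 1.49 Å at the product end of the path and N3-C7 at 1.44 Å.

How far have these bonds come? Charges are IAO charges and bond orders are Wiberg bond orders in the IAO basis, at B3LYP-D3(BJ)/def2-SVP. In the saddle-point structure you find C1-C8 with a bond order of 0.33 at the transition state and N3-C7 with a bond order of 0.25. Beside them stand C1-N4 with a bond order of 1.25, C8-C7 with a bond order of 2.43 and N4-N3 with a bond order of 2.32. Measured against the whole path, C1-C8 stands at 33% of its change in bond order, and N3-C7 stands at 23% of its change in bond order. The two forming bonds have made 28% of their change in bond order on average. Along the path the bonds change in one stage. The blind forecast that the transition state would be early holds: the saddle point is early.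

On to the energies. Here the level is ωB97M-V/def2-TZVP//B3LYP-D3(BJ)/def2-SVP in the gas phase, energies are told in free energy (harmonic, 1 M) and a barrier is measured from the separated molecules, save where something else is named.

Which frontier orbitals should you look at? Partner A offers the HOMO of partner A at -6.9 eV at B3LYP-D3(BJ)/def2-SVP and the LUMO of partner A at -2.2 eV at B3LYP-D3(BJ)/def2-SVP. Partner B offers the HOMO of partner B at -6.2 eV at B3LYP-D3(BJ)/def2-SVP and the LUMO of partner B at -0.9 eV at B3LYP-D3(BJ)/def2-SVP. Pair them across: the gap from the HOMO of partner B to the LUMO of partner A at B3LYP-D3(BJ)/def2-SVP, 4.0 eV, is smaller than the gap from the HOMO of partner A to the LUMO of partner B at B3LYP-D3(BJ)/def2-SVP, 6.0 eV. What moves between the partners on the way up? Partner A has given up 0.10 e of charge at the transition state, and partner B has taken up 0.10 e of charge at the transition state.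

What does it cost to bend each partner into shape? Partner A pays 18.6 kcal/mol of electronic energy to distort partner A into its transition-state shape at B3LYP-D3(BJ)/def2-SVP in the gas phase. Partner B pays 10.5 kcal/mol of electronic energy to distort partner B into its transition-state shape at B3LYP-D3(BJ)/def2-SVP in the gas phase. Set against those costs stands an electronic interaction energy of -15.7 kcal/mol between the two distorted partners at the transition state at B3LYP-D3(BJ)/def2-SVP in the gas phase. Next comes a 13.5 kcal/mol barrier at B3LYP-D3(BJ)/def2-SVP in the gas phase, in electronic energy, above the separated molecules.

Does the surrounding medium shift that climb? At B3LYP-D3(BJ)/def2-SVP, in electronic energy, the SMD (solvation model based on density) continuum model of acetonitrile in place of the gas phase raises the barrier, counted from the separated molecules, by 1.4 kcal/mol. At B3LYP-D3(BJ)/def2-SVP, in electronic energy, the SMD (solvation model based on density) continuum model of toluene in place of the gas phase moves the barrier, counted from the separated molecules, by 0.7 kcal/mol: the two values count as about the same.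

Where does the whole step end up? Between its two sides lies a -36.3 kcal/mol reaction energy at ωB97M-V/def2-TZVP//B3LYP-D3(BJ)/def2-SVP in the gas phase, in free energy (harmonic, 1 M), between the separate, relaxed molecules of the two sides.

Finally, the climb in free energy, method by method. One set of structures, the saddle point and the minima on both sides as optimised at B3LYP-D3(BJ)/def2-SVP, gives a barrier in free energy (harmonic, 1 M) above the separated molecules in the gas phase of 24.2 kcal/mol at B3LYP-D3(BJ)/def2-SVP, 27.1 kcal/mol at B3LYP-D3(BJ)/def2-TZVP, 25.5 kcal/mol at M06-2X/6-31G(d), 30.1 kcal/mol at ωB97X-D/def2-TZVP and 27.6 kcal/mol at ωB97M-V/def2-TZVP. The blind forecast of 26.0 kcal/mol for the barrier in free energy (harmonic, 1 M) above the separated molecules at ωB97M-V/def2-TZVP//B3LYP-D3(BJ)/def2-SVP in the gas phase turned out 1.6 kcal/mol too low, which counts as a hit.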